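The structures of `c1cc(co1)-c1c[c:5](nc(N2CCN(C)CC2)n1)[Cl:1].C1C[NH:9]CC1>>C1[NH+:9]([c:5]2cc(nc(N3CCN(C)CC3)n2)-c2ccoc2)CCC1.[Cl-:1]` show chlorine Cl1 on C5, a carbon of the substrate's pyrimidine ring, flanked by a ring nitrogen and a ring carbon that bears hydrogen. Elsewhere on that ring sit a furyl group and a methylpiperazinyl group, and neither of them carries a changing bond. The pyrrolidine brings N9, a nitrogen with one hydrogen between two methylene groups. Two bonds change: C5-N9 forms and C5-Cl1 breaks. In the product N9 is bonded to C5, bears a formal positive charge and keeps its hydrogen, while Cl1 stands apart as chloride. The change drawn is an attack of a neutral amine on a heteroaryl carbon that carries chlorine.

How high is the barrier of this step, and does one number describe it? Which kind of energy does a given number belong to, and from which zero is it counted? For the energies, gas-phase electronic energy is meant, measured from the separate molecules, save where noted. Behind the energies and structures stands OrbMol v2 (a neural network potential).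

The bare electronic energy is the first kind to place. The calculation gives the saddle point a barrier that comes to 12.9 kcal/mol above the separated molecules, in electronic energy. Free energy is the next kind to place, and it brings in a treatment of soft vibrations. In the treatment of low modes after Grimme, the entropy of each vibration lies between that of a harmonic oscillator and that of a free rotor, the softer the vibration the closer to the rotor, while zero-point energy and enthalpy stay harmonic. The free-energy count yields a barrier that comes to 28.3 kcal/mol above the separate molecules, in free energy (Grimme's treatment of low modes, at 298 K and 1 atm). Set side by side, on the scale of free energy, the barrier counted from the separate molecules is 15.4 kcal/mol above its value in electronic energy. One starting conformer lies behind the barrier.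

From where is the barrier counted? Two partners offer two zeros for that count. From the complex of both partners the electronic barrier is 6.1 kcal/mol higher than from the separate molecules. The same saddle point then shows a barrier that comes to 19.0 kcal/mol above the partners' complex, in electronic energy. In free energy, this zero yields a barrier that comes to 21.2 kcal/mol above the two partners' complex, in free energy.

The step has a reaction energy that comes to -17.0 kcal/mol from one end of the path to the other, with the products together as an ion pair (from the complex, not from the isolated molecules), in electronic energy. The potential mimics ωB97M-V in def2-TZVPD. The energy of the saddle point was lowered by three tenths of a kcal/mol, a shift fitted to DFT on like steps.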